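Look at the board: `CCOc1cccc[n:8]1.C/C=C/[CH2:4][Br:7]>>C/C=C/[CH2:4][n+:8]1ccccc1OCC.[Br-:7]`. On the left, N8 is a ring nitrogen, and the ring carbon next to it carries an ethoxy group. C4 is a methylene carbon; it bears Br7 on one side and a carbon-carbon double bond on the other, and that double bond is trans with a methyl group at its end. What has to change? N8-C4 forms and C4-Br7 breaks. Two neutral molecules go in, and a cation with its charge on N8 comes out beside a bromide anion.

The step drawn here, read from left to right, is a Menshutkin-type alkylation of an azine at nitrogen by an alkyl halide.

What would you expect from the drawing alone? The forecaster reasoned that the double bond beside C4 should ease the attack, and that it would stabilise a partly cationic transition state. It expected the ethoxy group beside N8 to make the nitrogen a poorer nucleophile than that of a plain pyridine. The forecaster concluded that the barrier should lie above that of a simple pyridine with an allylic bromide. The forecaster expected a gain from the new carbon-nitrogen bond and from the solvated ions. It thought the ethoxy group beside the new bond should take back part of that gain, and it guessed a step that still ran downhill.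

Now we need a convention, so that every number means something. The level is ωB97M-V/def2-TZVP//B3LYP-D3(BJ)/ma-def2-SVP (with p functions on hydrogen) in a conductor-like polarizable continuum model of acetonitrile and the energies are given in electronic energy, unless something else is named; a barrier is counted from the separated molecules; the geometries were optimised in that medium too.

So how high is the barrier? Begin with the bare electronic energy, where you find a barrier in electronic energy above the separated molecules at ωB97M-V/def2-TZVP//B3LYP-D3(BJ)/ma-def2-SVP (with p functions on hydrogen) in a conductor-like polarizable continuum model of acetonitrile that comes to 14.9 kcal/mol. The blind forecast of 21.0 kcal/mol for the barrier in electronic energy above the separated molecules at ωB97M-V/def2-TZVP//B3LYP-D3(BJ)/ma-def2-SVP (with p functions on hydrogen) in a conductor-like polarizable continuum model of acetonitrile was 6.1 kcal/mol too high.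

But that is one number among several for the same saddle point, so let us climb the ladder of energies. The next rung is a barrier in electronic energy with zero-point energy above the separated molecules at ωB97M-V/def2-TZVP//B3LYP-D3(BJ)/ma-def2-SVP (with p functions on hydrogen) in a conductor-like polarizable continuum model of acetonitrile that comes to 15.4 kcal/mol. What is the enthalpy of activation? It is the heat content of the saddle point minus that of the starting molecules, with the vibrational and thermal energy of the nuclei counted in. Here the calculation shows a barrier in enthalpy above the separated molecules at ωB97M-V/def2-TZVP//B3LYP-D3(BJ)/ma-def2-SVP (with p functions on hydrogen) in a conductor-like polarizable continuum model of acetonitrile that comes to 15.7 kcal/mol. Now go on to free energy, and you meet a barrier in free energy (harmonic, 1 atm) above the separated molecules at ωB97M-V/def2-TZVP//B3LYP-D3(BJ)/ma-def2-SVP (with p functions on hydrogen) in a conductor-like polarizable continuum model of acetonitrile that comes to 26.8 kcal/mol. What about the low modes? Their treatment brings you to a barrier in free energy (low modes after Grimme, 1 atm) above the separated molecules at ωB97M-V/def2-TZVP//B3LYP-D3(BJ)/ma-def2-SVP (with p functions on hydrogen) in a conductor-like polarizable continuum model of acetonitrile that comes to 28.4 kcal/mol. And the standard state? Return to harmonic modes and you read a barrier in free energy (harmonic, 1 M) above the separated molecules at ωB97M-V/def2-TZVP//B3LYP-D3(BJ)/ma-def2-SVP (with p functions on hydrogen) in a conductor-like polarizable continuum model of acetonitrile that comes to 24.9 kcal/mol. Keep that standard state with the low-mode treatment and you arrive at a barrier in free energy (low modes after Grimme, 1 M) above the separated molecules at ωB97M-V/def2-TZVP//B3LYP-D3(BJ)/ma-def2-SVP (with p functions on hydrogen) in a conductor-like polarizable continuum model of acetonitrile that comes to 26.5 kcal/mol.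

From where are you counting, though? So far every count began at the separated molecules. The two partners can also sit together as a complex. Counted from the complex of the two partners the barrier in electronic energy at B3LYP-D3(BJ)/ma-def2-SVP (with p functions on hydrogen) in a conductor-like polarizable continuum model of acetonitrile is 4.0 kcal/mol higher than counted from the separated molecules. One caution: in a basis of this size each partner borrows the other's basis functions once the two are close, which lowers the complex and the transition state by a few kcal/mol against the separated molecules (basis-set superposition). The calculation reports a barrier in electronic energy above the complex of the two partners at ωB97M-V/def2-TZVP//B3LYP-D3(BJ)/ma-def2-SVP (with p functions on hydrogen) in a conductor-like polarizable continuum model of acetonitrile that comes to 17.4 kcal/mol. Stay with that zero, turn to free energy, and you have a barrier in free energy (harmonic, 1 M) above the complex of the two partners at ωB97M-V/def2-TZVP//B3LYP-D3(BJ)/ma-def2-SVP (with p functions on hydrogen) in a conductor-like polarizable continuum model of acetonitrile that comes to 17.9 kcal/mol.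

Where does the step lead?

The path ends with a reaction energy in electronic energy between the minima at the two ends of the path at ωB97M-V/def2-TZVP//B3LYP-D3(BJ)/ma-def2-SVP (with p functions on hydrogen) in a conductor-like polarizable continuum model of acetonitrile that comes to -17.4 kcal/mol.

The geometry method has a reaction energy in electronic energy between the minima at the two ends of the path at B3LYP-D3(BJ)/ma-def2-SVP (with p functions on hydrogen) in a conductor-like polarizable continuum model of acetonitrile that comes to -20.1 kcal/mol.

Next comes a reaction energy in electronic energy between the separate, relaxed molecules of the two sides at ωB97M-V/def2-TZVP//B3LYP-D3(BJ)/ma-def2-SVP (with p functions on hydrogen) in a conductor-like polarizable continuum model of acetonitrile that comes to -15.4 kcal/mol.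

The blind forecast of -4.0 kcal/mol for the reaction energy in electronic energy between the separate, relaxed molecules of the two sides at ωB97M-V/def2-TZVP//B3LYP-D3(BJ)/ma-def2-SVP (with p functions on hydrogen) in a conductor-like polarizable continuum model of acetonitrile was 11.4 kcal/mol too high.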